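Look at the reacting atoms in `[H]/N=[C:8]1/CCC[CH2:2][O:6]1>>[H]/N=[CH:8]/CCC[CH:2]=[O:6]`: C8 carries an imino group, a double-bonded nitrogen with one hydrogen on it, and is bonded to O6, while C2, on the other side of O6, carries two hydrogens, one of them the former H2. A carbon-hydrogen bond forms, a carbon-hydrogen bond breaks, a carbon-oxygen bond breaks and a carbon-oxygen single bond becomes a double bond: this pattern the step shares with the other members of its class, steps that start from one molecule, all from two public data sets, all recomputed alike. For the class it counts which bonds change and which of them share an atom, nothing else in the molecule; no member has more than 9 non-hydrogen atoms. What do you have on the left? A ring of six atoms, five carbons and O6, in which three methylene groups link C8 to C2 the long way round. Each of the two reacting carbons has one of those methylene groups as its neighbour in the ring. Which bonds change? H2 passes from C2 across to C8: C2-H2 breaks and C8-H2 forms. C8-O6 breaks, which opens the ring, and C2-O6 rises to a double bond. And at the saddle point? C2, H2, C8 and O6, the reacting atoms, form a ring of four atoms there. What is new in the product? You now have an open chain with an aldehyde group at one end, where C2 bears one hydrogen and O6, and at the other end an imine carbon, C8, which bears the former H2 in place of O6. Geometries from B3LYP-D3(BJ)/def2-SVP; on them electronic energies in the gas phase, barriers from the minimum at the reactant end of the path. +1.6 kcal/mol: by so much this step's barrier moves from B3LYP-D3(BJ)/def2-SVP, 83.1 kcal/mol, to ωB97M-V/def2-TZVP, 84.7 kcal/mol. Eight of ten of the 64 steps of its class computed alike show a move between +1.3 kcal/mol and +4.9 kcal/mol, with a median of +2.5 kcal/mol: this step lies inside that span. With the median of the class added, the barrier at B3LYP-D3(BJ)/def2-SVP met the one at ωB97M-V/def2-TZVP within 2.4 kcal/mol in eight of ten or more of the counted steps; the same sum and allowance serve for a next step computed alike. With nothing added this step's barrier at B3LYP-D3(BJ)/def2-SVP lies 1.6 kcal/mol from the one at ωB97M-V/def2-TZVP; the class's median brings it to 85.6 kcal/mol, which is 0.9 kcal/mol off: within the allowance. The 64 steps counted include this step.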